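The forecaster thought first of a formyl group walking from carbon to oxygen. The starting acid is `C[C@](O)(C=O)C(=O)O`, and with its labels it reads `C[C@:7](O)([CH:9]=O)[C:4](O)=[O:2]`. C7 is the tertiary carbon: it carries a methyl group, a hydroxyl group, the formyl carbon C9 and the acid carbon C4. O2 is the doubly bonded oxygen on C4. The product is `C/[C:7](O)=[C:4](/O)[O:2][CH:9]=O`, a formate ester of an enediol. Reading one drawing against the other, C7-C9 breaks and C9-O2 forms. In the same step C7-C4 rises to a double bond, and C4-O2 drops to a single bond. C9 is tied to C7, C7 to C4 and C4 to O2, so the reacting atoms close a ring of four atoms at the transition state.

The forecaster pictured the step as the acid's oxygen attacking the formyl carbon from within the molecule. It reasoned that the electron pair of the departing carbon-carbon bond would flow into the link between C7 and C4. The forecaster judged that the groups on those two carbons should help the new double bond, and that the formyl carbon should accept the oxygen readily. Against this, the forecaster argued that the small ring would force poor orbital alignment. It reasoned further that no charge-separated intermediate would be on hand to ease the passage. The barrier was therefore expected to be a costly one.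

On geometry, the forecaster assumed that the migrating carbon would sit roughly midway between its old and new partners. The old bond should be stretched past a normal single bond. The new bond should be the shorter of the two, since the forecaster thought carbon-oxygen bonds run shorter than carbon-carbon bonds and that the oxygen lone pair would reach C9 easily. The forecaster expected bond making and bond breaking to have come comparably far, so the transition state should be central.

Now to what the calculation gives, starting with the geometry of the saddle point. It is a true saddle point with a single imaginary frequency of 497i cm-1. The old bond starts from a C7-C9 distance of 1.54 Å at the reactant end of the path. The optimised structure has a C7-C9 distance of 2.24 Å at the transition state. For this departing bond, the forecast of 2.10 Å for C7-C9 is 0.14 Å shorter than the calculated value and counts as a hit. The new bond is next: the same structure shows a C9-O2 distance of 1.84 Å, on the way to a C9-O2 distance of 1.34 Å at the product end of the path. The blind forecast of 1.95 Å for C9-O2 at the transition state is 0.11 Å longer than the calculated value and counts as a hit.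

How far has each bond come in electronic terms? A word on the measures: the bond orders are of Wiberg's kind, in the IAO basis and the charges are IAO charges, at B3LYP-D3(BJ)/def2-SVP. The saddle point has C7-C9 with a bond order of 0.24 at the transition state and C9-O2 with a bond order of 0.39. Set against the two ends of the path, C7-C9 has covered 76% of the way to its product bond order, and C9-O2 has covered 35% of the way to its product bond order. Bond breaking has thus run ahead of bond making, against the forecaster's guess that they would have come comparably far. The two other links of the ring show up as C7-C4 with a bond order of 1.24 and C4-O2 with a bond order of 1.18. The oxygen carries a charge of -0.43 e on O2 at the reactant end of the path and a charge of -0.51 e on O2 at the transition state. Across the pair of bonds, on average the two forming and breaking bonds stand at 55% of their change in bond order. On where the saddle point lies along the path, the blind forecast that the transition state would be central holds: the transition state is central.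

That leaves the price of the step. For the energies, the level is M06-2X/def2-TZVP//B3LYP-D3(BJ)/def2-SVP in the gas phase and the energies are given in electronic energy, unless something else is named; a barrier is counted from the minimum at the reactant end of the path. The product end is reached with a 10.7 kcal/mol reaction energy in electronic energy between the minima at the two ends of the path at M06-2X/def2-TZVP//B3LYP-D3(BJ)/def2-SVP in the gas phase. The climb to the four-atom ring comes out as a barrier in electronic energy above the minimum at the reactant end of the path at M06-2X/def2-TZVP//B3LYP-D3(BJ)/def2-SVP in the gas phase that comes to 53.0 kcal/mol. As to this height, the blind forecast of 44.0 kcal/mol for the barrier in electronic energy above the minimum at the reactant end of the path at M06-2X/def2-TZVP//B3LYP-D3(BJ)/def2-SVP in the gas phase lies 9.0 kcal/mol under the calculated value.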